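Here is what the forecaster saw: `CN(C)[C:4]([O:8][CH2:5][C:1](F)=[CH2:2])=[S:6]>>CN(C)[C:4](=[O:8])[S:6][CH2:2][C:1](F)=[CH2:5]`. The forecaster thought of the two double bonds at C4 straight away. It reasoned that a carbon-oxygen double bond should be much stronger than a carbon-sulfur double bond. The forecaster concluded that the step should be strongly downhill.

Now I read the drawing myself. C4 carries the dimethylamino group, O8 and S6. On the left, O8 holds C5. C5 is joined to C1, and C1 to C2. C1 carries the fluorine. On the right, S6 holds C2. So S6-C2 forms and O8-C5 breaks. C4-O8 rises to a double bond and S6-C4 drops to a single bond. C5-C1 rises to a double bond and C1-C2 drops to a single bond. As drawn, from left to right, this step is a concerted [3,3] rearrangement of an O-allylic thiono compound to the S-allylic thiolo compound.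

Back to the forecast. The forecaster reasoned that a strongly downhill concerted step should have an early transition state. It reasoned that large, polarizable sulfur should bond over a long distance. It expected a long S6-C2 at the transition state. It expected a stretched O8-C5 at that point. The forecaster argued that the dimethylamino group should push electron density into the thiocarbonyl. It reasoned that this push should weaken O8-C5 and lower the barrier. It judged that the fluorine on C1 should have a small net effect on the barrier.

Now the calculation. At the transition state the reacting atoms form a ring of six atoms, a chair. I start with the bond that breaks. The path opens with O8-C5 at 1.43 Å at the reactant end of the path. Next comes O8-C5 at 1.88 Å at the transition state. The forecast of 2.00 Å for O8-C5 is 0.12 Å longer than the calculated value and counts as a hit.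

Now the bond that forms. The computed product has S6-C2 at 1.84 Å at the product end of the path. Walking the path backward, I meet S6-C2 at 2.57 Å at the transition state. The forecast of 2.60 Å for S6-C2 is 0.03 Å longer than the calculated value and counts as a hit.

How high is the pass? Energies are given in electronic energy at ωB97M-V/def2-TZVP//B3LYP-D3(BJ)/def2-SVP in the gas phase, unless something else is named, and a barrier is counted from the reactant at its lowest located minimum. The calculation gives a 36.5 kcal/mol barrier in electronic energy above the reactant at its lowest located minimum at ωB97M-V/def2-TZVP//B3LYP-D3(BJ)/def2-SVP in the gas phase. The blind forecast of 26.0 kcal/mol for the barrier in electronic energy above the reactant at its lowest located minimum at ωB97M-V/def2-TZVP//B3LYP-D3(BJ)/def2-SVP in the gas phase lies 10.5 kcal/mol under the calculated value. For the step as a whole I write down a reaction energy in electronic energy between the separate, relaxed molecules of the two sides at ωB97M-V/def2-TZVP//B3LYP-D3(BJ)/def2-SVP in the gas phase that comes to -13.7 kcal/mol.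

How far has each bond come at the top? Charges are IAO charges and bond orders are Wiberg bond orders in the IAO basis, at B3LYP-D3(BJ)/def2-SVP. For the bond that forms and the bond that breaks I read S6-C2 with a bond order of 0.31 at the transition state and O8-C5 with a bond order of 0.44. Around C4 the calculation has C4-O8 with a bond order of 1.33 and S6-C4 with a bond order of 1.29. Along the allyl chain it has C5-C1 with a bond order of 1.31 and C1-C2 with a bond order of 1.52.

I check the two heteroatoms by charge. For oxygen I have O8 with a charge of -0.32 e at the reactant end of the path, then O8 with a charge of -0.43 e at the transition state. For sulfur I have S6 with a charge of -0.30 e at the reactant end of the path, then S6 with a charge of -0.21 e at the transition state.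

Now I put the bonds on a scale. O8-C5 stands at 51% of its change in bond order, and S6-C2 stands at 31% of its change in bond order. The two forming and breaking bonds have made 41% of their change in bond order on average. At the transition state, O8-C5 is further along than S6-C2. The step carries a synchronicity of 0.76 at the transition state. Along the path the bonds change in one stage. The blind forecast that the transition state would be early does not hold: the transition state is central.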